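What has to be made and what has to be broken to get across `c1coc(C[C:6](=[O:9])[CH2:8][SiH3:4])n1>>c1coc(C[C:6]([O:9][SiH3:4])=[CH2:8])n1`?

One bond has to be made, Si4-O9, and one has to be broken, Si4-C8. As drawn, from left to right, this step is a 1,3-shift of a silyl group from carbon to oxygen.

Start with the left side, which is a ketone. C6 carries a double bond to O9 and single bonds to two carbons, and O9 has C6 as its only partner. One of those two carbons is C8, a methylene carbon that also holds Si4, and Si4 bears three hydrogens. The other is an unlabelled methylene carbon that links C6 to a five-membered oxazole ring, attached at the ring carbon lying between the ring oxygen and the ring nitrogen.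

Now take the right side, which is a silyl enol ether. O9 stands between C6 and Si4, with a single bond to each, and Si4 again bears three hydrogens. C8 is a terminal methylene carbon with two hydrogens, and its only partner among the heavier atoms is C6. Besides O9 and C8, C6 carries the methylene carbon leading to the ring. Between the two sides, C6-O9 drops to a single bond and C8-C6 rises to a double bond.

Reaction energies are differences between the reactant and the product, each at its lowest located minimum; the geometries come from B3LYP-D3(BJ)/def2-SVP and stay the same at both levels; the energies are electronic, in the gas phase. From B3LYP/def2-SVP to B3LYP-D3(BJ)/def2-SVP this step's reaction energy goes from -4.2 kcal/mol to -3.2 kcal/mol, a shift of +1.0 kcal/mol. Within the class, over 203 counted steps, shifts run from +0.2 kcal/mol to +2.8 kcal/mol in eight cases of ten, with a median of +1.4 kcal/mol; this step, one of those counted, lies inside that span. With a further step of this class in hand, the estimate of the reaction energy at B3LYP-D3(BJ)/def2-SVP is the value at B3LYP/def2-SVP plus 1.4 kcal/mol; the margin is 1.4 kcal/mol, as far as that span reaches from the median; the margin tells how well the one level can stand in for the other in this class, not how accurate either is. Applied to this step, the rule turns -4.2 kcal/mol into -2.8 kcal/mol (plus 1.4 kcal/mol), against -3.2 kcal/mol at B3LYP-D3(BJ)/def2-SVP; the difference, 0.4 kcal/mol, is inside the margin.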